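I start with the ring of six reacting atoms at the saddle point of `C=C[C:2]#[N:7].C[O:9][C:1](C)=[CH2:4]>>C=C/[C:2](=[N:7]/[H])[O:9]C.C[C:1]#[CH:4]`: C2, N7, H4, C4, C1 and O9. I read the drawing now. On the left, C2 carries a vinyl group and is triple-bonded to N7. In the other molecule, C1 carries a methyl group and O9, and O9 carries its own methyl group. H4 is bonded to C4. On the right, the former H4 is bonded to N7, and O9 is bonded to C2. So two bonds form: H4-N7 and O9-C2. Two bonds break: C4-H4 and C1-O9. C1-C4 is drawn double on the left and triple on the right. C2-N7 is drawn triple on the left and double on the right.

I note where the geometry comes from. The saddle point and the minima on both sides were optimised at B3LYP-D3(BJ)/def2-SVP in gas phase. Every other level here is a single point on those geometries. How high is the barrier? How far does the number differ from level to level? Energies are given in electronic energy at B3LYP-D3(BJ)/def2-SVP in the gas phase, unless something else is named, and a barrier is counted from the separated molecules.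

I take the shifts now. What does the dispersion term do? At B3LYP-D3(BJ)/def2-SVP, in electronic energy, the D3(BJ) dispersion term lowers the barrier, counted from the separated molecules, by 6.2 kcal/mol. Next comes a different level. In electronic energy in the gas phase, the change from B3LYP-D3(BJ)/def2-SVP to M06-2X/def2-TZVP//B3LYP-D3(BJ)/def2-SVP raises the barrier, counted from the separated molecules, by 7.7 kcal/mol. One level remains. In electronic energy in the gas phase, the change from B3LYP-D3(BJ)/def2-SVP to ωB97M-V/def2-TZVP//B3LYP-D3(BJ)/def2-SVP raises the barrier, counted from the separated molecules, by 5.7 kcal/mol.

I turn to the barriers themselves, in the same order of levels. The barrier in electronic energy above the separated molecules in the gas phase, always with the saddle point and the minima on both sides as optimised at B3LYP-D3(BJ)/def2-SVP, comes to 77.3 kcal/mol at B3LYP-D3(BJ)/def2-SVP, 83.5 kcal/mol at B3LYP/def2-SVP, 85.0 kcal/mol at M06-2X/def2-TZVP and 83.0 kcal/mol at ωB97M-V/def2-TZVP.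

Now the two sides of the reaction. What separates the relaxed molecules on the left from those on the right? I begin with a 24.1 kcal/mol reaction energy in electronic energy between the separate, relaxed molecules of the two sides at B3LYP-D3(BJ)/def2-SVP in the gas phase. Beside it stands a 23.9 kcal/mol reaction energy in electronic energy between the separate, relaxed molecules of the two sides at B3LYP/def2-SVP//B3LYP-D3(BJ)/def2-SVP in the gas phase. Then I write down a 23.2 kcal/mol reaction energy in electronic energy between the separate, relaxed molecules of the two sides at M06-2X/def2-TZVP//B3LYP-D3(BJ)/def2-SVP in the gas phase. I finish with a 23.5 kcal/mol reaction energy in electronic energy between the separate, relaxed molecules of the two sides at ωB97M-V/def2-TZVP//B3LYP-D3(BJ)/def2-SVP in the gas phase.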